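Let us begin with what our forecaster could see: the structures, the bonds that change, the level and the medium. It saw no number of the calculation. Here is the reaction it had in front of it: `C[C@@H:4]1[N:9]=[N:3][CH2:8][CH:2]=[C:6]1C(F)(F)F>>C/[CH:4]=[C:6](\C(F)(F)F)[CH:2]=[CH2:8].[N:9]#[N:3]`. Read it from left to right with me. The reactant is a six-membered ring. Walk round that ring and you meet C4, N9, N3, C8, C2 and C6. C4 carries a methyl group, C6 carries the trifluoromethyl group, and C8 is a methylene. N3 and N9 share a double bond, and so do C2 and C6. On the right you find the diene and dinitrogen. So C4-N9 and C8-N3 break, C4-C6 and C2-C8 each rise to a double bond, and C6-C2 drops to a single bond.

The step drawn here, read from left to right, is a retro-Diels-Alder loss of dinitrogen from a 3,6-dihydropyridazine to a diene.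

What would you ask first? The forecaster started from the difference between the two breaking bonds. It reasoned that the methyl group on C4 would help the weakening of C4-N9. It thought the unsubstituted methylene C8 less able to support partial radical or cationic character. C8-N3 should therefore lag slightly and stay the shorter of the two at the saddle point. Both bonds should be stretched past a normal single bond, with both partial bonds still alive.

And how high should the pass be? The forecaster judged that two bonds to nitrogen would have to be paid for with the nitrogen-nitrogen triple bond only partly formed. It reasoned that this cost would set the barrier.

What should the saddle point look like? The forecaster pictured both bonds lengthened, with the nitrogen-nitrogen bond partway to triple and the diene not yet fully conjugated. It concluded that such a transition state would be central.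

Now to the calculation, and to the bonds that break. The optimised reactant has a C4-N9 distance of 1.52 Å at the reactant end of the path. Move to the saddle of the path and you find a C4-N9 distance of 1.83 Å at the transition state. The forecast of 2.15 Å for C4-N9 was 0.32 Å too long.

What about the other bond? C8-N3 starts from a C8-N3 distance of 1.51 Å at the reactant end of the path. The optimised saddle structure has a C8-N3 distance of 1.83 Å at the transition state. The forecast of 2.05 Å for C8-N3 was 0.22 Å too long. C4-N9 at the transition state, 1.83 Å, and C8-N3, 1.83 Å, are about the same.

What motion carries the molecule across? The saddle point has a single imaginary frequency of 512i cm-1. C4-N9 makes up 44% of the stretching of the two breaking bonds in the imaginary mode, and C8-N3 makes up 56% of the stretching of the two breaking bonds in the imaginary mode.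

Now the energies. Energies are given in electronic energy at B3LYP-D3(BJ)/def2-SVP in the gas phase, unless something else is named, and a barrier is counted from the minimum at the reactant end of the path. The step from end to end comes with a reaction energy in electronic energy between the minima at the two ends of the path at B3LYP-D3(BJ)/def2-SVP in the gas phase that comes to -30.2 kcal/mol. For the climb itself, the calculation offers a barrier of 10.2 kcal/mol in electronic energy above the minimum at the reactant end of the path at M06-2X/6-311+G(d,p)//B3LYP-D3(BJ)/def2-SVP in the gas phase. A second figure is a barrier of 12.2 kcal/mol in electronic energy above the minimum at the reactant end of the path at PBE0-D3(BJ)/def2-SVP//B3LYP-D3(BJ)/def2-SVP in the gas phase. A third is a barrier of 7.7 kcal/mol in electronic energy above the minimum at the reactant end of the path at B3LYP-D3(BJ)/6-31G(d)//B3LYP-D3(BJ)/def2-SVP in the gas phase. The reference figure is a barrier of 8.4 kcal/mol in electronic energy above the minimum at the reactant end of the path at B3LYP-D3(BJ)/def2-SVP in the gas phase. The blind forecast of 32.0 kcal/mol for the barrier in electronic energy above the minimum at the reactant end of the path at B3LYP-D3(BJ)/def2-SVP in the gas phase was 23.6 kcal/mol too high.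

And with a continuum around the molecule? Going from the gas phase to the SMD (solvation model based on density) continuum model of toluene at B3LYP-D3(BJ)/def2-SVP, in electronic energy, raises the barrier, counted from the reactant at its lowest located minimum, by 1.3 kcal/mol. Going from the gas phase to the SMD (solvation model based on density) continuum model of acetonitrile at B3LYP-D3(BJ)/def2-SVP, in electronic energy, raises the barrier, counted from the reactant at its lowest located minimum, by 2.5 kcal/mol.

Last comes the look of the saddle point. Charges are IAO charges and bond orders are Wiberg bond orders in the IAO basis. The two breaking bonds stand at a C4-N9 bond order of 0.58 at the transition state and a C8-N3 bond order of 0.59. In the carbon chain you read a C4-C6 bond order of 1.23, a C2-C8 bond order of 1.29 and a C6-C2 bond order of 1.53. The nitrogen pair has an N3-N9 bond order of 2.36.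

How do the bonds move along the path? Along the path the bonds change in one stage. Along the path C8-N3 and C4-N9 change together.

And how far have they come at the saddle point? C4-N9 has made 38% of its change in bond order at the transition state, and C8-N3 has made 38% of its change in bond order. On average the two breaking bonds stand at 38% of their change in bond order. The blind forecast that the transition state would be central does not hold: the saddle point is early.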